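`N#C[C:3]1=[C:4](c2ccc(Br)cc2)[C@H:5]2O[C@@H:9]1[CH:7]=[CH:8]2`

A cyano group sits on C3 and a bromophenyl group on C4 of the reactant's ring double bond, next to the bridgehead carbons C9 and C5, which share an oxygen bridge; C7 and C8 each carry a single hydrogen. The whole step reads `N#C[C:3]1=[C:4](c2ccc(Br)cc2)[C@H:5]2O[C@@H:9]1[CH:7]=[CH:8]2>>N#C[c:3]1[c:4](-c2ccc(Br)cc2)[cH:5]o[cH:9]1.[CH:8]#[CH:7]`. The step drawn here, read from left to right, is a retro-Diels-Alder loss of an alkyne from a 7-oxanorbornadiene to a furan. As drawn, C5-C8 and C9-C7 break, C7 and C8 leave as the alkyne, and the five-membered ring of the oxygen, C5, C4, C3 and C9 remains as the furan.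

The forecaster judged that the gain from the furan ring would be smaller than the loss of two carbon-carbon single bonds. The electronic reaction energy should then be positive. The cyano and bromophenyl groups should conjugate somewhat better with the furan, and that should favour the product slightly. The forecaster expected a barrier below that of the all-carbon analogue.

The level is ωB97M-V/def2-TZVP//B3LYP-D3(BJ)/def2-SVP in the gas phase and the energies are given in electronic energy, unless something else is named; a barrier is counted from the reactant at its lowest located minimum. For the saddle point of this step, the calculation gives a 43.4 kcal/mol barrier in electronic energy above the reactant at its lowest located minimum at ωB97M-V/def2-TZVP//B3LYP-D3(BJ)/def2-SVP in the gas phase. The blind forecast of 33.0 kcal/mol for the barrier in electronic energy above the reactant at its lowest located minimum at ωB97M-V/def2-TZVP//B3LYP-D3(BJ)/def2-SVP in the gas phase was 10.4 kcal/mol too low.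

Zero-point energy is the next kind to consider, and with it the calculation arrives at a 40.0 kcal/mol barrier in electronic energy with zero-point energy above the reactant at its lowest located minimum at ωB97M-V/def2-TZVP//B3LYP-D3(BJ)/def2-SVP in the gas phase. Enthalpy yields a 40.6 kcal/mol barrier in enthalpy above the reactant at its lowest located minimum at ωB97M-V/def2-TZVP//B3LYP-D3(BJ)/def2-SVP in the gas phase. The free energy comes out as a 39.4 kcal/mol barrier in free energy (harmonic, 1 atm) above the reactant at its lowest located minimum at ωB97M-V/def2-TZVP//B3LYP-D3(BJ)/def2-SVP in the gas phase. Its treatment of the low modes can be changed, which leads to a 39.5 kcal/mol barrier in free energy (low modes after Grimme, 1 atm) above the reactant at its lowest located minimum at ωB97M-V/def2-TZVP//B3LYP-D3(BJ)/def2-SVP in the gas phase. The standard state of a free energy names the reference pressure or concentration at which each species is counted, and for a dissolved species this is a fixed concentration. On the molar standard state the figures are a 39.4 kcal/mol barrier in free energy (harmonic, 1 M) above the reactant at its lowest located minimum at ωB97M-V/def2-TZVP//B3LYP-D3(BJ)/def2-SVP in the gas phase and a 39.5 kcal/mol barrier in free energy (low modes after Grimme, 1 M) above the reactant at its lowest located minimum at ωB97M-V/def2-TZVP//B3LYP-D3(BJ)/def2-SVP in the gas phase.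

The same geometries can also be carried through other functionals and basis sets. The barrier in electronic energy above the reactant at its lowest located minimum in the gas phase, always with the saddle point and the minima on both sides as optimised at B3LYP-D3(BJ)/def2-SVP, comes to 39.8 kcal/mol at B3LYP-D3(BJ)/def2-SVP, 38.2 kcal/mol at B3LYP-D3(BJ)/def2-TZVP, 45.4 kcal/mol at PBE0-D3(BJ)/def2-SVP, 44.5 kcal/mol at ωB97X-D/def2-TZVP and 43.4 kcal/mol at ωB97M-V/def2-TZVP. With the functional kept, set against B3LYP-D3(BJ)/def2-SVP, B3LYP-D3(BJ)/def2-TZVP//B3LYP-D3(BJ)/def2-SVP lowers the barrier, counted from the reactant at its lowest located minimum, by 1.6 kcal/mol, both in electronic energy in the gas phase. With the functional exchanged and the basis kept, set against B3LYP-D3(BJ)/def2-SVP, PBE0-D3(BJ)/def2-SVP//B3LYP-D3(BJ)/def2-SVP raises the barrier, counted from the reactant at its lowest located minimum, by 5.6 kcal/mol, both in electronic energy in the gas phase. With both exchanged, set against B3LYP-D3(BJ)/def2-SVP, ωB97X-D/def2-TZVP//B3LYP-D3(BJ)/def2-SVP raises the barrier, counted from the reactant at its lowest located minimum, by 4.7 kcal/mol, both in electronic energy in the gas phase.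

The step leads to the furan and the alkyne. The path ends in a reaction energy in electronic energy between the minima at the two ends of the path at ωB97M-V/def2-TZVP//B3LYP-D3(BJ)/def2-SVP in the gas phase that comes to 15.2 kcal/mol. The geometry's own method shows a reaction energy in electronic energy between the minima at the two ends of the path at B3LYP-D3(BJ)/def2-SVP in the gas phase that comes to 13.7 kcal/mol. The separated products show a reaction energy in electronic energy between the separate, relaxed molecules of the two sides at ωB97M-V/def2-TZVP//B3LYP-D3(BJ)/def2-SVP in the gas phase that comes to 19.4 kcal/mol. The blind forecast of 8.0 kcal/mol for the reaction energy in electronic energy between the separate, relaxed molecules of the two sides at ωB97M-V/def2-TZVP//B3LYP-D3(BJ)/def2-SVP in the gas phase was 11.4 kcal/mol too low.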